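`COC(=O)C[C:9]#[N+:7][S-:8].c1ccc([C:2]#[CH:5])nc1>>COC(=O)C[c:9]1[n:7][s:8][c:2](-c2ccccn2)[cH:5]1`

`COC(=O)C[C:9]#[N+:7][S-:8].c1cc([C:2]#[CH:5])co1>>COC(=O)C[c:9]1[n:7][s:8][c:2](-c2ccoc2)[cH:5]1`

One class holds both reactions shown: taken from left to right as drawn, either one is a 1,3-dipolar cycloaddition of a nitrile sulfide to an alkyne.

One group separates the two structures: the 2-pyridyl member bears a 2-pyridyl group on C2, the 3-furyl member a 3-furyl group on the same atom. On the left-hand side of each reaction stand two molecules. One is the same nitrile sulfide in both members, a chain of C9, N7 and S8, with a methyl ester joined to C9 through a methylene group. The other is a terminal alkyne, with C2 and C5 as its triply bonded carbons and C5 bearing the hydrogen. The right-hand side holds one molecule, whose five-membered ring contains one sulfur, one nitrogen and three carbon atoms. Two new bonds close that ring: C9-C5 and S8-C2. Drawn as triple bonds on the left, C9-N7 and C5-C2 stand as ring bonds on the right. Every atom pair bonded on the left stays bonded on the right. The changed group stands directly on C2, an atom whose bonds change, on both sides: on the left it is joined to an alkyne carbon, on the right to the ring carbon bonded to S8 and C5. The nitrogen of the 2-pyridyl group lies two bonds from C2, the oxygen of the 3-furyl group three bonds from C2.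

One definition serves both members: right-hand side less left-hand side, taken between the separate, relaxed molecules of the two sides; in the solvent model no structure is relaxed again: reactants and products stand as optimised in the gas phase; reaction energies are ranked with their signs, the more negative being the lower, and not ranked at 1.0 kcal/mol or less apart; the four reaction energies are electronic energies, computed at B3LYP-D3(BJ)/def2-SVP.

Taken in the gas phase, the reaction energy is -88.6 kcal/mol in the 2-pyridyl member's case and -84.1 kcal/mol in the 3-furyl member's: the 2-pyridyl member is lower in reaction energy by 4.5 kcal/mol.

The 2-pyridyl member's reaction energy in a conductor-like polarizable continuum model of toluene amounts to -85.3 kcal/mol, the 3-furyl member's to -81.3 kcal/mol: the 2-pyridyl member is lower in reaction energy by 4.0 kcal/mol.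

Run the 3-furyl member's reaction forwards and the 2-pyridyl member's backwards, on paper: the energy of that exchange is the 3-furyl member's reaction energy less the 2-pyridyl member's.

The 2-pyridyl member's reaction energy shifts by +3.3 kcal/mol between the gas phase and the conductor-like model of toluene; the 3-furyl member's shifts by +2.8 kcal/mol: the difference goes from +4.5 kcal/mol to +4.0 kcal/mol, a change of 0.5 kcal/mol.

The count for this class covers 363 pairs built from 281 reactions: a pair's difference changes by a median of 0.2 kcal/mol, against 1.8 kcal/mol for a reaction energy alone, both as sizes; in eight pairs out of ten the change is 0.6 kcal/mol or less; a lower member can be named in the gas phase in 186 pairs: in the conductor-like model of toluene the same member is lower in 176, the other in none, and the call is too close in 10; this pair was itself counted.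

On a further pair from this class, estimate the difference in the conductor-like model of toluene by the one in the gas phase; eight times out of ten the two lie within 0.6 kcal/mol; the lower member stays the lower in 176 of 186 pairs that can be ranked; the 0.2 kcal/mol of a difference compares with 1.8 kcal/mol for a reaction energy on its own: at least double; agreement between the two settings is counted; the accuracy of the continuum model is a separate matter.

For this pair the rule is off by 0.5 kcal/mol, a miss within the 0.6 kcal/mol that covers eight pairs in ten; the 2-pyridyl member stays the lower member, in the gas phase and in the conductor-like model of toluene.

How often such an estimate holds was counted on some computed cases of the class; for further cases it may hold less often.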